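Which bonds have to be made and broken to get from the left side to the right side of `C[SiH:4](C)[CH2:9][C:1](c1cc(F)cc(F)c1)=[O:8]>>C[SiH:4](C)[O:8][C:1](c1cc(F)cc(F)c1)=[CH2:9]`?

The step drawn here, read from left to right, is a 1,3-shift of a silyl group from carbon to oxygen.

Let us read the labels on both sides. At silicon, Si4-O8 forms and Si4-C9 breaks: one bond is made and one bond is broken. Between the other atoms nothing is cut, but the drawn bonds change: C9-C1 rises to a double bond, and C1-O8 drops to a single bond. All four of these bonds lie among the same four atoms, Si4, C9, C1 and O8. In the reactant those atoms form an open chain, with Si4 and O8 at its two ends.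

Now look at the molecule on the left. It is a ketone: C1 is the carbonyl carbon, doubly bonded to O8, and its other two substituents are C9 and a benzene ring. The ring carbon attached to C1 has a ring carbon bearing hydrogen on each side. The two fluorine atoms stand at the two meta positions, with one further ring hydrogen between them. C9 is a methylene carbon that joins C1 to silicon. Si4 carries two methyl groups and one hydrogen besides C9. Neither structure has a formal charge.

On the right, what is new is the link from silicon to oxygen and the carbon-carbon double bond. O8 now bridges C1 and Si4, and C9 is a terminal methylene end doubly bonded to C1.

On geometries from B3LYP-D3(BJ)/def2-SVP throughout: electronic energies in the gas phase, with barriers from the reactant at its lowest located minimum.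

This step's barrier is 32.6 kcal/mol at B3LYP/def2-SVP and 33.1 kcal/mol at B3LYP-D3(BJ)/def2-SVP: it moves by +0.5 kcal/mol.

For that change the class's median is +1.0 kcal/mol over 83 steps computed alike; eight of ten lie between +0.1 kcal/mol and +1.7 kcal/mol; this step lies inside that span.

The barrier at B3LYP/def2-SVP with the class's median added came within 0.9 kcal/mol of the barrier at B3LYP-D3(BJ)/def2-SVP in eight of ten or more of these steps: allow for as much on a next step of the class.

For this step the sum is 33.6 kcal/mol and the barrier at B3LYP-D3(BJ)/def2-SVP 33.1 kcal/mol: 0.5 kcal/mol apart, within the allowance; with nothing added the two barriers lie 0.5 kcal/mol apart; this step is one of the 83 steps counted.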